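Read the groups off `C[C:5](N)=[O:8].C[CH:9](C)[CH:2]=O>>C[C:5](N)([O:8][CH:2]=O)[CH:9](C)C` and begin at C5: it is the carbonyl carbon of acetamide, carrying a methyl group and an amino group, with O8 as its carbonyl oxygen. The second molecule is isobutyraldehyde: C2 is its aldehyde carbon, with one hydrogen and a carbonyl oxygen, and next to it stands C9, which bears two methyl groups and one hydrogen. In this step a carbon-carbon bond forms, a carbon-oxygen bond forms, a carbon-carbon bond breaks and a carbon-oxygen double bond becomes a single bond; the steps of its class, steps that start from two molecules, taken from a public data set and computed anew, all share this pattern of bonds between the same elements. Of a structure only the changing bonds, and which of them have an atom in common, decide on membership; 10 non-hydrogen atoms is the largest member's size. Which partner does C9 lose, and which does it gain? C9-C2 breaks and C9-C5 forms. And what happens at O8? C2-O8 forms, and C5-O8 drops to a single bond. At the saddle point the reacting atoms form a ring of four atoms: C5, O8, C2 and C9. What do you find new in the product? C5 now has four single bonds: to its methyl group, its amino group, O8 and C9, and C9 with its two methyl groups is an isopropyl group on C5. O8 links C5 to C2, and C2 with its hydrogen and carbonyl oxygen is the formyl group of a formate ester. On geometries from B3LYP-D3(BJ)/def2-SVP throughout: electronic energies in the gas phase, with barriers from the separated molecules. 69.6 kcal/mol at M06-2X/def2-TZVP, 71.1 kcal/mol at ωB97M-V/def2-TZVP: this step's barrier moves by +1.5 kcal/mol between the two. In its class, 73 steps computed alike, the same change comes to +0.9 kcal/mol in the median and to between -0.5 kcal/mol and +1.5 kcal/mol in eight of ten: this step lies at the upper edge of that span. Here the allowance outweighs the class's median move, +0.9 kcal/mol; the barrier at ωB97M-V/def2-TZVP of a next step computed alike is estimated by its barrier at M06-2X/def2-TZVP with the class's median added, give or take 1.4 kcal/mol: of the steps counted, eight of ten or more bear that out. Taken as it is, this step's barrier at M06-2X/def2-TZVP misses the one at ωB97M-V/def2-TZVP by 1.5 kcal/mol; the class's median added gives a sum of 70.5 kcal/mol, 0.6 kcal/mol away: within the allowance. This step is one of the 73 steps counted.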